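`C[Si](C)(C)[N:8]=[N+:9]=[N-:4].CS[C:6]#[CH:1]>>CS[c:6]1[n:8]([Si](C)(C)C)[n:9][n:4][cH:1]1`

`C[Si](C)(C)[N:8]=[N+:9]=[N-:4].CC[C:6]#[CH:1]>>CC[c:6]1[n:8]([Si](C)(C)C)[n:9][n:4][cH:1]1`

Read from left to right, both reactions drawn here are of one class: each is a 1,3-dipolar cycloaddition of an azide to an alkyne.

The methylthio member has a methylthio group on C6 where the ethyl member has an ethyl group; nothing else differs between the two drawings. In the methylthio member sulfur is the atom bonded to C6, and in the ethyl member a methylene carbon takes that place. Both reactions start from trimethylsilyl azide, a chain of three nitrogens, N8, N9 and N4, with the trimethylsilyl group on N8. Its partner in each member is a terminal alkyne: C1 carries a hydrogen, C6 carries the varied group, and a triple bond joins the two carbons. Two bonds form in each reaction: N8-C6 and N4-C1. No bond breaks outright. The triple bond C6-C1 drops to a double bond, and N8-N9 drops to a single bond. The varied group stands directly on C6, an atom that gains a new bond. Each product is a triazole, a ring of five atoms made up of N8, N9, N4, C1 and C6. In that ring, C6 with the varied group is the neighbour of N8, which bears the silyl group, and C1 keeps its hydrogen.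

The barriers are told in electronic energy, all of them at B3LYP-D3(BJ)/def2-SVP; each structure is the one optimised in the gas phase, and the solvent model is laid on it by a single point; for either member a barrier is the height above the separated molecules; gaps of 1.0 kcal/mol or less are left uncalled.

The methylthio member's barrier stands at 14.0 kcal/mol and the ethyl member's at 17.3 kcal/mol in the gas phase; between the two lies a gap of 3.3 kcal/mol, the methylthio member being the lower.

The methylthio member comes to a barrier of 15.2 kcal/mol in a conductor-like polarizable continuum model of toluene, the ethyl member to one of 18.3 kcal/mol; the gap is 3.1 kcal/mol, and the lower barrier is the methylthio member's.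

From the gas phase to the conductor-like model of toluene the methylthio member's barrier moves by +1.2 kcal/mol and the ethyl member's by +1.0 kcal/mol; the gap, the ethyl member's barrier less the methylthio member's, goes from +3.3 kcal/mol to +3.1 kcal/mol: a move of 0.2 kcal/mol.

For the 420 pairs counted in this class, which 327 reactions make up, barriers move by 1.2 kcal/mol in the median, gaps by 0.2 kcal/mol, each taken without its sign; in eight of ten pairs the gap moves by 0.5 kcal/mol at most; the order that is called in the gas phase, in 226 pairs, stands in the conductor-like model of toluene in 201, is turned round in none and is too close to call in 25; the count holds this pair too.

For a further pair of this class, the estimate of the gap in the conductor-like model of toluene is the gap in the gas phase, to within 0.5 kcal/mol in eight cases of ten; a single barrier is another matter: its median move, 1.2 kcal/mol, is at least twice the gap's, 0.2 kcal/mol; what is counted is how the change of medium carries through a pair, not the error of the continuum model.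

Here the gap moves by 0.2 kcal/mol and so lies within the 0.5 kcal/mol that eight of ten keep; the pair's order holds: the methylthio member has the lower barrier in the gas phase and in the conductor-like model of toluene.

How often such an estimate holds was counted on some computed cases of the class; for further cases it may hold less often.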